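A: Read the reactant `C[C:3](C)=[CH:8]O[CH:6](C)[CH:5]=O` as drawn. C3 carries two methyl groups and is double-bonded to C8. C8 has one hydrogen and the ether oxygen. That oxygen is also bonded to C6, and C6 carries a methyl group and the aldehyde carbon C5.

B: And the product `C[C:3](C)([CH:5]=O)[CH:8]1O[CH:6]1C`?

A: There the aldehyde group sits on C3, which has become a quaternary carbon. C8, the oxygen and C6 make a three-membered ring.

B: Then list the changes.

A: C6-C8 forms and closes the small ring. C3-C5 forms. C6-C5 breaks. C3-C8 drops to a single bond. The four carbons C3, C8, C6 and C5 form a ring of four reacting atoms at the saddle point.

B: So the aldehyde group is bonded to C6 in one picture and to C3 in the other. How long are the three contacts at the saddle point?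

A: The calculation gives lengths of 1.86 Å for C6-C8 and 1.83 Å for C3-C5 and 1.98 Å for C6-C5 at the transition state.

B: Distances alone do not tell me how far each bond has changed. What do you use for that?

A: Bond orders; the charges are IAO charges and the bond orders are of Wiberg's kind, in the IAO basis, at B3LYP-D3(BJ)/def2-SVP on the data set's geometries.

B: Which of the two new bonds has come further?

A: On the two forming bonds: at the transition state, C6-C8 is less advanced than C3-C5. In shares, C3-C5 has made 58% of its change in bond order at the transition state, and C6-C8 has made 31% of its change in bond order.

B: And the bond that holds the aldehyde group to C6?

A: For that one, C6-C5 has made 49% of its change in bond order.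

B: What of the former double bond?

A: The calculation gives a C3-C8 bond order of 1.18.

B: Does the saddle point look like either side?

A: Over the set, on average the three forming and breaking bonds stand at 46% of their change in bond order, and the transition state is central.

B: Does charge pile up on any of the four carbons?

A: The calculation puts a charge of 0.22 e on C8 at the transition state and a charge of 0.21 e on C5. The other two carbons show a charge of -0.03 e on C3 and a charge of -0.02 e on C6.

B: Now the energies. What is the convention, and whose numbers are these?

A: The convention: unless something else is named, an energy here is an electronic energy at B3LYP-D3/TZVP in the gas phase, and a barrier is counted from the reactant as the data set optimised it on its own. The saddle point and the energies, at B3LYP-D3/TZVP, come from the RGD1 data set, which assigned the saddle point to this reaction with a trained classifier and reports no path followed from it at a DFT level; ours, on the data set's geometries, are the bond orders and charges, at B3LYP-D3(BJ)/def2-SVP.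

B: How high is the barrier?

A: The calculation gives a barrier in electronic energy at B3LYP-D3/TZVP in the gas phase (above the reactant as the data set optimised it on its own) that comes to 75.3 kcal/mol.

B: How do the two sides compare?

A: The calculation gives a reaction energy of 5.7 kcal/mol in electronic energy at B3LYP-D3/TZVP in the gas phase (between the molecules of the two sides, each as the data set optimised it on its own).

B: And the way back?

A: For the back reaction the calculation gives a reverse barrier of 69.6 kcal/mol in electronic energy at B3LYP-D3/TZVP in the gas phase (above the product as the data set optimised it on its own).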